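Which bonds are new on the product side of the step `C[C:4](C)=[S+:5][O-:1].O=C/[CH:9]=[CH:3]/c1ccco1>>C[C:4]1(C)[S:5][O:1][C@@H:3](c2ccco2)[C@@H:9]1C=O`, which double bonds are gone, and what sits at the reacting atoms? In the left-hand molecule, C4 carries two methyl groups and a double bond to S5, and S5 bears O1, with a formal positive charge on S5 and a formal negative charge on O1. In the other molecule, an aldehyde, the trans double bond C9-C3 has the formyl group on C9 and, on C3, a furan ring attached through the ring carbon next to its oxygen. The step drawn here, read from left to right, is a 1,3-dipolar cycloaddition of a sulfine (a thiocarbonyl oxide) to an alkene. On the product side, C4-C9 is a new bond that joins the carbon bearing the two methyl groups to the carbon bearing the formyl group. O1-C3 is the second new bond, and it places the oxygen on the carbon bearing the furan ring. C4-S5 drops to a single bond, and C9-C3 drops to a single bond. The product is one neutral molecule with a five-membered ring of C4, S5, O1, C3 and C9, and no formal charges remain on S5 or O1. C4 now has four single bonds, to its two methyl groups, S5 and C9. C3 and C9 each carry one hydrogen and are stereocentres as drawn. The two levels differ in how the energy is computed, not in the structures: the geometries are those of B3LYP-D3(BJ)/def2-SVP; electronic energies in the gas phase are used throughout; each reaction energy is taken between the separate, relaxed molecules of the two sides. The reaction energy of this step is -15.8 kcal/mol at B3LYP/def2-SVP, -26.2 kcal/mol at B3LYP-D3(BJ)/def2-SVP: a shift of -10.4 kcal/mol. Over 512 counted steps of this class, shifts run from -11.6 kcal/mol to -7.4 kcal/mol in eight cases of ten, with a median of -9.6 kcal/mol; this step, one of those counted, lies inside that span. With a further step of this class in hand, its reaction energy at B3LYP/def2-SVP less 9.6 kcal/mol stands for the one at B3LYP-D3(BJ)/def2-SVP; 2.2 kcal/mol is the margin, that span's farthest reach from its median; it is the shift's spread that the margin measures: how near either level comes to the true value is another matter. Applied to this step, the rule turns -15.8 kcal/mol into -25.4 kcal/mol (less 9.6 kcal/mol); the calculation at B3LYP-D3(BJ)/def2-SVP has -26.2 kcal/mol; the difference, 0.8 kcal/mol, is inside the margin. The def2-SVP basis is too small for the bonds of oxidised sulfur. On the same geometries the more reliable ωB97M-V/def2-TZVP gives this step a reaction energy of -22.3 kcal/mol.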